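In `CC[C@H:4]([OH:3])[CH3:1]>>CC[CH:4]=[O:3].[CH4:1]` one bond has to be made, C1-H3, and two have to be broken, O3-H3 and C4-C1. What is called its class here: steps of two public data sets, computed anew, whose bonds form, break and change in order between the same elements and in the same pattern as this one's. The starting material, `CC[C@@H:4]([CH3:1])[OH:3]`, is a secondary alcohol with four carbons in its chain, drawn as a single enantiomer. It is a neutral molecule, and nothing else is drawn on the left of the arrow: no acid, no base, no metal, no second molecule of any kind. C4 is the carbon that bears the oxygen, and it is the one stereocentre. Four different things sit on it: the hydroxyl oxygen O3, the methyl carbon C1, an ethyl group and one hydrogen. O3 has two bonds, one to C4 and one to H3, the hydroxyl hydrogen. C1 is a plain methyl group with three hydrogens of its own, and its one link to the rest of the molecule is C4-C1. The ethyl group and the hydrogen on C4 stay attached to C4 throughout, and none of their bonds is among those that change. H3 and C1 begin on neighbouring atoms, H3 on O3 and C1 on C4, and O3 and C4 are bonded to each other. At the saddle point the reacting atoms C1, H3, O3 and C4 form a ring of four atoms. The new C1-H3 bond gives C1 its fourth hydrogen and makes it methane, `C`. C4-O3 rises to a double bond, and the other product is the aldehyde propanal, `CC[CH:4]=[O:3]`, in which O3 bears no hydrogen and C4 is no longer a stereocentre. Counted from the minimum at the reactant end of the path: electronic energies, gas phase, geometries from B3LYP-D3(BJ)/def2-SVP throughout. From B3LYP/def2-SVP to B3LYP-D3(BJ)/def2-SVP this step's barrier goes from 87.2 kcal/mol to 87.1 kcal/mol: by -0.1 kcal/mol. Eight of ten of the 194 steps of its class computed alike show a move between -0.4 kcal/mol and +0.4 kcal/mol, with a median of 0.0 kcal/mol: this step lies inside that span. Between B3LYP/def2-SVP and B3LYP-D3(BJ)/def2-SVP the class's median move is small, 0.0 kcal/mol: on a next step of this class computed alike it is the allowance that counts: 0.4 kcal/mol around the barrier at B3LYP/def2-SVP with the median added, as in eight of ten or more of these steps. This step's own sum, 87.2 kcal/mol, misses its barrier at B3LYP-D3(BJ)/def2-SVP by 0.1 kcal/mol: within the allowance; with nothing added the two barriers lie 0.1 kcal/mol apart; this step is itself among the 194 steps counted.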